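In the nitrile oxide `Cl[C:9]#[N+:6][O-:3]`, chlorine sits on C9, N6 carries the formal positive charge and O3 the formal negative charge. The quinone is a six-membered ring with two ring carbonyls and two ring double bonds. Drawn as `COC(=O)[C:4]1=[CH:2]C(=O)C=CC1=O`, it shows C4 bearing the ester group and double-bonded to C2, which bears one hydrogen. C4 stands next to one ring carbonyl, and C2 stands next to the other. Drawn as `COC(=O)C1=CC(=O)[CH:10]=[CH:5]C1=O`, the same molecule shows the second double bond, between C10 and C5, with one hydrogen on each carbon. C10 is bonded to the carbonyl that also touches C2, and C5 is bonded to the carbonyl that also touches C4.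

Two new bonds form on each of the four paths, and in each case the reacting atoms make a ring of five atoms at the transition state. Path 2 forms C9-C2 and O3-C4, and C2-C4 drops to a single bond and C9-N6 to a double bond: `Cl[C:9]#[N+:6][O-:3].COC(=O)[C:4]1=[CH:2]C(=O)C=CC1=O>>COC(=O)[C@:4]12C(=O)C=CC(=O)[C@H:2]1[C:9](Cl)=[N:6][O:3]2`. Path 4 forms C9-C5 and O3-C10, and C5-C10 drops to a single bond and C9-N6 to a double bond: `Cl[C:9]#[N+:6][O-:3].COC(=O)C1=CC(=O)[CH:10]=[CH:5]C1=O>>COC(=O)C1=CC(=O)[C@H:10]2[O:3][N:6]=[C:9](Cl)[C@H:5]2C1=O`. Path 1 uses the ester-bearing double bond in the reverse orientation and forms C9-C4 and O3-C2: `Cl[C:9]#[N+:6][O-:3].COC(=O)[C:4]1=[CH:2]C(=O)C=CC1=O>>COC(=O)[C@@:4]12C(=O)C=CC(=O)[C@@H:2]1[O:3][N:6]=[C:9]2Cl`. Path 3 uses the other double bond in the reverse orientation and forms C9-C10 and O3-C5: `Cl[C:9]#[N+:6][O-:3].COC(=O)C1=CC(=O)[CH:10]=[CH:5]C1=O>>COC(=O)C1=CC(=O)[C@H:10]2[C:9](Cl)=[N:6][O:3][C@H:5]2C1=O`.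

From these structures, the forecaster reasoned that a new bond at C4 would create a quaternary centre pressed against the ester and a ring carbonyl. The forecaster thought that the hydrogens on C10 and C5 would let the dipole approach at small cost. The two paths on C10-C5 should therefore lie below the two on C4-C2. The forecaster reasoned that in the pair on C10-C5 the carbonyl next to C5 would polarise more strongly and that C10 would carry the larger empty-orbital coefficient. C9 should then bond to C10 and O3 to C5, which would put path 3 below path 4. The forecaster expected that in the pair on C4-C2 the dipole carbon would bond to the open C2 and the oxygen to C4, which would put path 2 below path 1.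

Barriers are counted from the separated molecules; unless something else is named they are given in electronic energy, in the gas phase, at ωB97M-V/def2-TZVP//B3LYP-D3(BJ)/def2-SVP. The blind forecast that the barriers would rise in the order path 3, path 4, path 2 and path 1 does not hold: in rising order of the barrier in electronic energy above the separated molecules at ωB97M-V/def2-TZVP//B3LYP-D3(BJ)/def2-SVP in the gas phase: path 2, 4.1 kcal/mol; path 4, 5.2 kcal/mol, and path 1, 5.4 kcal/mol, and path 3, 5.5 kcal/mol, about the same.

The four transition states can now be followed one at a time. The bond orders are of Wiberg's kind, in the IAO basis, at B3LYP-D3(BJ)/def2-SVP. Attack of C9 on C2 has a carbonyl group s-cis to the reacting double bond and shows 2.18 Å for C9-C2 and 2.39 Å for O3-C4 at the transition state of path 2. In that structure, the two forming bonds have made 23% of their change in bond order on average. It carries a barrier on path 2 of -1.5 kcal/mol in electronic energy above the separated molecules at B3LYP-D3(BJ)/def2-SVP in the gas phase.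

Attack of C9 on C5 gives 2.23 Å for C9-C5 and 2.35 Å for O3-C10 at the transition state of path 4, and here the two forming bonds have made 24% of their change in bond order on average. This structure carries a barrier on path 4 of 0.3 kcal/mol in electronic energy above the separated molecules at B3LYP-D3(BJ)/def2-SVP in the gas phase.

The second s-cis arrangement of a carbonyl group and the reacting double bond belongs to attack of C9 on C4, with 2.26 Å for C9-C4 and 2.22 Å for O3-C2 at the transition state of path 1. For this structure, the two forming bonds have made 26% of their change in bond order on average. Its companion figure is a barrier on path 1 of 0.1 kcal/mol in electronic energy above the separated molecules at B3LYP-D3(BJ)/def2-SVP in the gas phase.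

Attack of C9 on C10 completes the set with 2.24 Å for C9-C10 and 2.34 Å for O3-C5 at the transition state of path 3. Here too the bonding can be followed: the two forming bonds have made 24% of their change in bond order on average. That structure comes with a barrier on path 3 of 0.6 kcal/mol in electronic energy above the separated molecules at B3LYP-D3(BJ)/def2-SVP in the gas phase.

Path 2 and path 4 attack different ring double bonds: path 2 is favoured over path 4, of the paths computed, and the barrier in electronic energy above the separated molecules at ωB97M-V/def2-TZVP//B3LYP-D3(BJ)/def2-SVP in the gas phase of path 4 lies 1.1 kcal/mol above that of path 2. Path 1 shares its double bond with path 2, and the barrier in electronic energy above the separated molecules at ωB97M-V/def2-TZVP//B3LYP-D3(BJ)/def2-SVP in the gas phase of path 1 lies 1.3 kcal/mol above that of path 2. For path 3, set against the same reference, the barrier in electronic energy above the separated molecules at ωB97M-V/def2-TZVP//B3LYP-D3(BJ)/def2-SVP in the gas phase of path 2 lies 1.4 kcal/mol below that of path 3. The series as a whole has a range of 1.4 kcal/mol between the lowest and the highest value of the barrier in electronic energy above the separated molecules at ωB97M-V/def2-TZVP//B3LYP-D3(BJ)/def2-SVP in the gas phase in the series.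

Where do these structures stand along their paths? The transition state is early in all four paths. How evenly do the two new bonds form in each structure? In rising order of the synchronicity at the transition state: path 2, 0.76; path 4, 0.88, and path 3, 0.90, about the same; path 1, 0.99.

The four products remain, each with its new five-membered ring. In rising order of the reaction energy in electronic energy between the separate, relaxed molecules of the two sides at ωB97M-V/def2-TZVP//B3LYP-D3(BJ)/def2-SVP in the gas phase: path 2, -52.7 kcal/mol; path 3, -51.6 kcal/mol, and path 4, -51.5 kcal/mol, and path 1, -51.1 kcal/mol, about the same.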